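The tert-butyl member: `CC[S+:6]([CH2:4][CH3:3])[CH-:8]C(C)(C)C>>[CH2:3]=[CH2:4].CC[S:6][CH2:8]C(C)(C)C`

The cyano member: `CC[S+:6]([CH2:4][CH3:3])[CH-:8]C#N>>[CH2:3]=[CH2:4].CC[S:6][CH2:8]C#N`

Read from left to right, both reactions drawn here are of one class: each is an alpha',beta elimination of a free sulfonium ylide over five centres, the ylide carbon taking the beta hydrogen, giving an alkene and a sulfide.

The single change between the two structures is the group on C8: a tert-butyl group in the tert-butyl member, a cyano group in the cyano member. The rest of the drawing is identical. Each reactant is a sulfonium ylide. S6 carries the formal positive charge and has three carbon substituents: C8, an ethyl group made up of C4 and C3, and a further ethyl group that takes no part. C8 is the ylide carbon, with the formal negative charge, one hydrogen and the varied group. C4 is the methylene carbon on sulfur; C3 is the methyl carbon next to it and carries H3.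

In both members, H3-C8 forms, H3-C3 breaks and C4-S6 breaks, while C3-C4 rises to a double bond. The varied group is attached directly to C8, an atom that gains a bond, and none of its own bonds changes. The products are ethene, from C3 and C4, and a neutral sulfide in which S6 keeps its bonds to C8 and the untouched ethyl group. C8 there is a methylene carbon, holding the former H3, its original hydrogen and the varied group.

Either member's barrier starts from the reactant at its lowest located minimum; both kinds of energy are computed on one set of geometries, optimised at B3LYP-D3(BJ)/def2-SVP, with the harmonic frequencies from there; the numbers compared are barriers at B3LYP-D3(BJ)/def2-SVP in the gas phase; a gap is called only where it is larger than 1.0 kcal/mol; 298.15 K and 1 atm, ideal gas, are the conditions of the free energies.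

In electronic energy one finds a barrier of 8.9 kcal/mol for the tert-butyl member and of 19.4 kcal/mol for the cyano member; between the two lies a gap of 10.5 kcal/mol, the tert-butyl member being the lower.

For the tert-butyl member the barrier in free energy is 7.8 kcal/mol, for the cyano member it is 17.5 kcal/mol; the gap is 9.7 kcal/mol, and the lower barrier is the tert-butyl member's.

Going from electronic energy to free energy, the barrier of the tert-butyl member moves by -1.1 kcal/mol, that of the cyano member by -1.9 kcal/mol; the gap, the cyano member's barrier less the tert-butyl member's, goes from +10.5 kcal/mol to +9.7 kcal/mol: a move of 0.8 kcal/mol.

Among 40 counted pairs that 33 reactions of the class form, the sizes of the moves have these medians: 2.1 kcal/mol for a barrier, 0.4 kcal/mol for a gap; for eight of ten gaps the move is 0.8 kcal/mol or less; among the 24 pairs with a called gap in electronic energy the order is the same in free energy for 21, the other way round for none and too close to call for 3; the count takes in this pair too.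

For a further pair of this class, the estimate of the gap in free energy is the gap in electronic energy, to within 0.8 kcal/mol in eight cases of ten; a barrier by itself moves by 2.1 kcal/mol in the median, at least twice as far as a gap (0.4 kcal/mol); how true the harmonic treatment is lies outside these numbers.

The gap of this pair moves by 0.8 kcal/mol, which lies within the 0.8 kcal/mol that covers eight cases of ten; the tert-butyl member has the lower barrier in electronic energy and in free energy alike: the order holds.

How often such an estimate holds was counted on some computed cases of the class; for further cases it may hold less often.

B3LYP-D3(BJ)/def2-SVP puts the electronic barriers too low: on the same geometries ωB97M-V/def2-TZVP gives 17.1 kcal/mol for the tert-butyl member and 29.6 kcal/mol for the cyano member.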